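Looking at `[BH3-:5][NH3+:8].C[Si](C)(C)CC[CH:7]=[O:2]>>[BH2:5][NH2:8].C[Si](C)(C)CC[CH2:7][OH:2]`, which bonds have to be made and broken, and what does the barrier of this step come to in two kinds of calculation?

As drawn, from left to right, this step is a transfer of two hydrogens from an amine borane to a carbonyl group.

Let us take the bonds one at a time, reading them off the labels. H8-O2 and H5-C7 are the two new bonds. H8-N8 and B5-H5 are the two that break. C7-O2 drops to a single bond. Each hydrogen therefore ends on a different atom of the carbonyl group: H5 passes from boron to carbon, and H8 passes from nitrogen to oxygen.

Now look at the molecules that carry these atoms. The amine borane `[BH3-:5][NH3+:8]` has a single bond between B5 and N8, and each of these two atoms carries three hydrogens. H5 is one of the three on B5, and H8 is one of the three on N8. As drawn, B5 bears a formal negative charge and N8 a formal positive charge, on neighbouring atoms of a neutral molecule.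

The aldehyde `C[Si](C)(C)CC[CH:7]=[O:2]` has its reacting atoms at one end of a chain. C7 carries O2 through a double bond, one hydrogen and a methylene group. That methylene group leads to a second one, which is bonded to a silicon atom with three methyl groups. This silicon atom, its methyl groups and both methylene groups stand unchanged on the two sides of the arrow.

The boron-nitrogen product `[BH2:5][NH2:8]` has two hydrogens on B5 and two on N8, and its formal charges are gone. The alcohol `C[Si](C)(C)CC[CH2:7][OH:2]` has two hydrogens on C7 and has the former H8 on O2.

On geometries from B3LYP-D3(BJ)/def2-SVP throughout: electronic energies in the gas phase, with barriers from the complex of the two partners. The two molecules first bind to a complex that lies 13.8 kcal/mol below them at B3LYP-D3(BJ)/def2-SVP; the saddle point lies above that complex and 2.8 kcal/mol below the separated molecules: hence the barriers here count from the complex. Keep basis-set superposition in mind: with a double-zeta basis, partners that sit close use each other's basis functions, so the complex and the saddle point both come out a few kcal/mol too low relative to the separated molecules. The barrier of this step: 11.0 kcal/mol at B3LYP-D3(BJ)/def2-SVP; 13.0 kcal/mol at B3LYP-D3(BJ)/def2-TZVP; the move, +2.0 kcal/mol. That move has a median of +1.4 kcal/mol in its class (155 steps computed alike) and runs from +0.7 kcal/mol to +1.9 kcal/mol in eight of ten: this step lies over the upper end of that span. For a next step of this class computed alike: add the class's median to the barrier at B3LYP-D3(BJ)/def2-SVP and allow for 0.7 kcal/mol: in eight of ten or more of these steps the sum lay that near the barrier at B3LYP-D3(BJ)/def2-TZVP. On this step itself 11.0 kcal/mol with the median added gives 12.4 kcal/mol, 0.6 kcal/mol from the 13.0 kcal/mol at B3LYP-D3(BJ)/def2-TZVP: within that allowance; that allowance is the span's longer side: a step can lie beyond the nearer end of the span and within the allowance; without the median added the miss is 2.0 kcal/mol; this step is one of the 155 steps counted.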